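The bonds to be made in `C[C:1](=[CH2:9])[CH:7]=[O:8].C1C[CH:6]=[CH:4]O1>>C[C:1]1=[CH:7][O:8][C@@H:6]2CCO[C@@H:4]2[CH2:9]1` are C9-C4 and O8-C6, and no bond is broken outright. The remaining changes are changes of bond order, and they run along the atoms between the two new bonds.

Which atoms bear the new bonds? In `[CH2:9]=[C:1](C)[CH:7]=[O:8]`, C9 is the methylene end of a carbon-carbon double bond and O8 is the oxygen of the aldehyde group. C1, which bears the methyl group, and C7, the aldehyde carbon, link them, and the chain C9, C1, C7, O8 has C9 and O8 as its two ends. In `[CH:6]1=[CH:4]OCC1`, the five-membered ring has one double bond, C4-C6, with C4 bonded to the ring oxygen and C6 bonded to a ring methylene group.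

Which end meets which carbon? As drawn, C9 bonds to C4, the carbon next to the ring oxygen, and O8 bonds to C6.

What becomes of the double bonds? The two reactants carry three double bonds as drawn, and the product carries one. C9-C1, C7-O8 and C4-C6 each drop to a single bond, and C1-C7 rises to a double bond.

What does the product look like? In `C[C:1]1=[CH:7][O:8][C@@H:6]2CCO[C@@H:4]2[CH2:9]1`, a new six-membered ring runs through C1, C7, O8, C6, C4 and C9, and it shares one edge, C4-C6, with the five-membered ring of the starting molecule. C1 still bears the methyl group, O8 is now bonded to both C7 and C6, and C9 is a ring methylene group between C1 and C4. C4 and C6 each bear one hydrogen and are drawn as stereocentres.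

What shape do the reacting atoms take on the way? At the saddle point they form a ring of six atoms, and the approach is exo.

How high is the pass over that saddle point? Energies are electronic, at B3LYP-D3(BJ)/def2-SVP; the barrier is counted from the complex of the two partners; each number in a solvent rests on single points at the gas-phase geometries and is set against the gas phase; 0.5 kcal/mol or less counts as about the same. The calculation gives the step a barrier of 25.7 kcal/mol in the gas phase.

With the conductor-like model, acetonitrile lowers the barrier by 0.1 kcal/mol; toluene leaves it unchanged to the tenth of a kcal/mol: both count as about the same as in the gas phase. With SMD, acetonitrile lowers the barrier by 0.2 kcal/mol; toluene lowers it by 0.1 kcal/mol: both count as about the same as in the gas phase. For each solvent the two continuum models, the conductor-like one and SMD, give barriers within 0.5 kcal/mol of each other.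

Charges are IAO charges. As drawn, the labelled atoms are the carbons C1, C4, C6, C7 and C9 and the oxygen O8: C9-C4 and O8-C6 form at them, C1-C7 rises to a double bond, and C9-C1, C7-O8 and C4-C6 drop to single bonds. Signs aside, the labelled atoms bear 0.24 e less charge at the transition state than at the reactant end of the path. Take 100 steps computed alike whose labelled atoms bear over 0.10 e less charge, signs aside, at the transition state: acetonitrile in the conductor-like model lowers the barrier in 31 of them, leaves it about the same in 36 and raises it in 33; this step is among the 36 with about the same barrier; in SMD acetonitrile leaves this step's barrier about the same.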